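To the forecaster, the structures showed a hydroxyl-bearing carbene in which an acyl group would shift from one carbon to its neighbour. The reactant `[H]/[O+:3]=[C-:8]\[CH2:6][C:5](=O)NO` has C8 as the carbon drawn with the formal negative charge, bonded to the oxygen O3 and to the methylene carbon C6. C6 in turn holds C5, the carbonyl carbon of the hydroxamic acid group. In the product `O=[C:5](NO)[C:8]([OH:3])=[CH2:6]` the same carbonyl carbon stands on C8. Read off the drawings, C5-C8 forms and C5-C6 breaks, and the three carbons C5, C6 and C8 make up the three-membered ring of reacting atoms.

The forecaster reasoned that the acyl group should bridge readily, since its carbonyl could interact with the carbene centre during the move. It reasoned also that C8 would offer an empty orbital to take up the shifting bond. Against this, the forecaster argued that lone pair donation from the hydroxyl oxygen should steady the carbene and so make the climb harder than for a plain alkyl carbene. The forecaster held that a carbon group should migrate with greater difficulty than a hydrogen, because directional overlap would have to be kept up in a three-centre arrangement. Its guess for the barrier was expected to balance these opposing factors.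

On the geometry, the forecaster reasoned that turning a carbene into a conjugated enol should release much energy, and that the transition state should therefore look like the reactant. The breaking bond was expected to be stretched only moderately, and the forming bond was expected to be the longer of the two contacts. The forecaster pictured an unsymmetrical bridge that would lean toward the reactant side.

The geometry comes before the energies. The migrating carbon begins with C5-C6 at 1.53 Å at the reactant end of the path and finishes with C5-C8 at 1.50 Å at the product end of the path. Between these ends the calculation gives lengths of 1.79 Å for C5-C8 and 1.73 Å for C5-C6 at the transition state. As to how the path is built, the path runs in one stage.

How far each bond has changed needs a convention: the bond orders are of Wiberg's kind, in the IAO basis and the charges are IAO charges, at B3LYP-D3(BJ)/def2-SVP. With it the calculation gives a bond order of 0.50 for C5-C8 at the transition state and a bond order of 0.60 for C5-C6. Expressed as progress, C5-C8 has made 51% of its change in bond order, and C5-C6 has made 37% of its change in bond order. For the pair, the two forming and breaking bonds have made 44% of their change in bond order on average, and the calculation assigns a synchronicity of 0.84 at the transition state. The two other bonds of C8 appear with a bond order of 1.23 for C8-O3 at the transition state and a bond order of 1.31 for C8-C6. The charges on the ring carbons can be followed as well. The calculation gives a charge of 0.01 e on C8 at the reactant end of the path and a charge of 0.04 e on C8 at the transition state. For the migrating carbon it gives a charge of 0.40 e on C5 at the reactant end of the path and a charge of 0.41 e on C5 at the transition state.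

For the energies, energies are given in electronic energy at ωB97M-V/def2-TZVP//B3LYP-D3(BJ)/def2-SVP in the gas phase, unless something else is named, and a barrier is counted from the minimum at the reactant end of the path. The calculation gives a barrier of 27.5 kcal/mol in electronic energy above the minimum at the reactant end of the path at ωB97M-V/def2-TZVP//B3LYP-D3(BJ)/def2-SVP in the gas phase. Across the whole step it gives a reaction energy of -44.9 kcal/mol in electronic energy between the minima at the two ends of the path at ωB97M-V/def2-TZVP//B3LYP-D3(BJ)/def2-SVP in the gas phase.

The verdicts can now be taken item by item. On the height of the climb, the blind forecast of 18.0 kcal/mol for the barrier in electronic energy above the minimum at the reactant end of the path at ωB97M-V/def2-TZVP//B3LYP-D3(BJ)/def2-SVP in the gas phase came out 9.5 kcal/mol too low. On the forming bond, the blind forecast of 2.10 Å for C5-C8 at the transition state came out 0.31 Å too long. On the breaking bond, the forecast of 1.90 Å for C5-C6 came out 0.17 Å too long. On the place of the saddle point along the path, the blind forecast that the transition state would be early does not hold: the transition state is central.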